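In `C[c:2]1nc[cH:8][n:9][n:3]1.CCO[C:4]#[CH:5]>>CCO[c:4]1[c:2](C)nc[cH:8][cH:5]1.[N:9]#[N:3]`, the bonds that have to be made are C2-C4 and C8-C5, and those that have to be broken are C2-N3 and N9-C8. The step drawn here, read from left to right, is a Diels-Alder reaction of a triazine or pyridazine with an alkyne in which dinitrogen leaves in the same kinetic step. From the saddle point the path followed at this level leads down to the aromatic ring and dinitrogen and passes the bicyclic adduct's geometry without stopping at a minimum. On the left stands `C[c:2]1nc[cH:8][n:9][n:3]1`, a triazine: a six-membered ring of three carbons and three nitrogens, with a methyl group on one carbon. Its partner `[CH:5]#[C:4]OCC` is an alkyne, with an ethoxy group on one end of the triple bond and a hydrogen on the other. In the triazine, C2 carries the methyl group and is bonded to N3 and to the unlabelled ring nitrogen. C8 carries a hydrogen and is bonded to N9 and to the unlabelled ring carbon, and N3 and N9 are neighbours. In the alkyne, C4 carries the ethoxy oxygen and C5 carries the hydrogen. On the right stand `CCO[c:4]1[cH:5][cH:8]cn[c:2]1C`, a pyridine, and `[N:9]#[N:3]`, dinitrogen, whose two atoms are N3 and N9. The six-membered ring of the pyridine runs from C2 to C4, C5 and C8, then through the unlabelled carbon and the unlabelled nitrogen back to C2. A reaction energy is the difference between the separate, relaxed molecules of the two sides; only the level of the energy changes: the geometries are those of B3LYP-D3(BJ)/def2-SVP; the energies are electronic, in the gas phase. This step's reaction energy is -103.4 kcal/mol at B3LYP/def2-SVP and -106.0 kcal/mol at B3LYP-D3(BJ)/def2-SVP: the reaction energy shifts by -2.6 kcal/mol. In this class, with 156 steps counted, the median shift is -3.9 kcal/mol, with eight of ten between -5.6 kcal/mol and -2.8 kcal/mol; this step is among those counted and lies over that span. As to a further step of the class, the estimate of the reaction energy at B3LYP-D3(BJ)/def2-SVP is the value at B3LYP/def2-SVP less 3.9 kcal/mol, allowing 1.7 kcal/mol, that span's farthest reach from its median; what the margin covers is the shift's spread among the counted steps, not the error of either level. This step by the rule: -103.4 kcal/mol less 3.9 kcal/mol comes to -107.3 kcal/mol, where B3LYP-D3(BJ)/def2-SVP gives -106.0 kcal/mol; 1.3 kcal/mol apart, inside the margin; a step beyond the span's end nearer the median can still lie inside the margin, which is the span's longer side.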